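`CC[N+:3](=[CH2:2])[O-:6].C[C:4]([N+](=O)[O-])=[CH2:8]`

Five atoms carry the bond changes at the saddle point of this cycloaddition: C2, N3 and O6 of `C=[N+]([O-])CC`, and C4 and C8 of `C=C(C)[N+](=O)[O-]`; the reacting atoms form a ring of five there, and the arrangement is exo. The labelled equation is `CC[N+:3](=[CH2:2])[O-:6].C[C:4]([N+](=O)[O-])=[CH2:8]>>CC[N:3]1[CH2:2][C@:4](C)([N+](=O)[O-])[CH2:8][O:6]1`. Read from the drawn structures, two bonds form. C2-C4 forms between the methylene carbon on N3 and the alkene carbon that bears the methyl group and the nitro group. O6-C8 forms between the oxide oxygen and the methylene end of the alkene. In the same step C2-N3 drops to a single bond and C4-C8 drops to a single bond. The product `CC[N:3]1[CH2:2][C@:4](C)([N+](=O)[O-])[CH2:8][O:6]1` has N3 and O6 side by side in its ring, with the ethyl group still on N3 and both substituents of C4 retained.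

The saddle point and the minima on both sides were optimised at B3LYP-D3(BJ)/def2-SVP in the gas phase; each further level enters as a single point on those structures. Two questions are then open for this case. By how much does the barrier differ when the level is exchanged, and in which direction? How high is it at each level?

An energy convention is needed here: what follows is electronic energy at B3LYP-D3(BJ)/def2-SVP in the gas phase wherever nothing else is named, with each barrier counted from the separated molecules.

The shifts are taken in the order of the basis sets, beginning with the one that sits beside the geometry's own. For that level the result is plain: set against B3LYP-D3(BJ)/def2-SVP, B3LYP-D3(BJ)/6-31G(d)//B3LYP-D3(BJ)/def2-SVP moves the barrier, counted from the separated molecules, by 0.3 kcal/mol, which counts as about the same, both in electronic energy in the gas phase. For the remaining level the comparison reads differently: set against B3LYP-D3(BJ)/def2-SVP, B3LYP-D3(BJ)/def2-TZVP//B3LYP-D3(BJ)/def2-SVP raises the barrier, counted from the separated molecules, by 5.5 kcal/mol, both in electronic energy in the gas phase.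

What these shifts show is limited to three levels and one saddle point; which of the values stands nearest to the truth is a question that the calculations leave open. The barriers themselves come next, in the same order of levels: keeping the structures of the saddle point and of the minima on both sides as B3LYP-D3(BJ)/def2-SVP gave them, the barrier in electronic energy above the separated molecules in the gas phase is 2.8 kcal/mol at B3LYP-D3(BJ)/def2-SVP, 2.5 kcal/mol at B3LYP-D3(BJ)/6-31G(d) and 8.3 kcal/mol at B3LYP-D3(BJ)/def2-TZVP.

The energy of the whole step is treated apart. At the geometry's own level the ring closure has a reaction energy of -29.5 kcal/mol in electronic energy between the separate, relaxed molecules of the two sides at B3LYP-D3(BJ)/def2-SVP in the gas phase. The second level yields a reaction energy of -31.0 kcal/mol in electronic energy between the separate, relaxed molecules of the two sides at B3LYP-D3(BJ)/6-31G(d)//B3LYP-D3(BJ)/def2-SVP in the gas phase. With the third, the computed value is a reaction energy of -22.4 kcal/mol in electronic energy between the separate, relaxed molecules of the two sides at B3LYP-D3(BJ)/def2-TZVP//B3LYP-D3(BJ)/def2-SVP in the gas phase. Outside that comparison, ωB97M-V/def2-TZVP, which benchmarks usually find more accurate, gives this step a barrier of 8.1 kcal/mol and a reaction energy of -33.7 kcal/mol on the same geometries.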